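I take the drawing as it stands: `FC(F)/[CH:7]=[CH:9]/[CH:8]=[CH:2]/CCC[CH:3]=[CH2:5]>>FC(F)[C@@H:7]1[CH2:5][C@@H:3]2CCC[C@@H:2]2[CH:8]=[CH:9]1`

A difluoromethyl group sits on C7. That is the only substituent with fluorine, and it hangs on one end of the diene. C7 is double-bonded to C9, C9 is singly bonded to C8, and C8 is double-bonded to C2. C9 and C8 carry one hydrogen each and no group. C2, at the other end of the diene, carries a chain of three methylene groups. That chain ends on C3. C3 is double-bonded to C5, and C5 is a methylene end with nothing on it. So one molecule holds both reacting parts, and the chain ties C2 to C3.

As drawn, from left to right, this step is an intramolecular Diels-Alder reaction.

Now I write down the bonds. Two bonds form: C2-C3 and C7-C5. C2-C3 closes across the chain. C7-C5 joins the carbon with the difluoromethyl group to the methylene end. C8-C9 rises to a double bond. C2-C8 drops to a single bond. C9-C7 drops to a single bond. C3-C5 drops to a single bond. I count the rings in the drawn product: a six-membered ring with one double bond, fused to a five-membered ring. At the saddle point of the calculation the ring fusion is cis.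

That is the bookkeeping done. Now I walk the path, and I fix the terms for it. For the energies, the level is B3LYP-D3(BJ)/def2-SVP in the gas phase, the energies are given in electronic energy and a barrier is counted from the minimum at the reactant end of the path, unless something else is named. Bond orders are Wiberg bond orders in the IAO basis.

I take C2-C3 and C7-C5 at one point of the path: the point at 27% of the stretch of the path in which the bonds change has an electronic energy at B3LYP-D3(BJ)/def2-SVP in the gas phase of 14.7 kcal/mol above the minimum at the reactant end of the path, with 2.50 Å for C2-C3 (bond order 0.13), 2.40 Å for C7-C5 (0.17).

Where does the transition state lie? The transition state comes at 46% of the stretch of the path in which the bonds change.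

How high is that transition state? The climb comes out as an 18.5 kcal/mol barrier in electronic energy above the minimum at the reactant end of the path at B3LYP-D3(BJ)/def2-SVP in the gas phase. Beside it stands a 24.1 kcal/mol barrier in electronic energy above the minimum at the reactant end of the path at ωB97M-V/def2-TZVP//B3LYP-D3(BJ)/def2-SVP in the gas phase.

How far have the two forming bonds come at the transition state? The two forming bonds have made 36% of their change in bond order at the transition state, on average: by that measure (under 40% early, over 60% late) it is early; where it lies on the way, in per cent of the stretch, is another measure.

I note the shape of the profile and move on. The path runs in one stage.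

For C2-C3 and C7-C5 I take a second point: the point at 74% of the stretch of the path in which the bonds change has an electronic energy at B3LYP-D3(BJ)/def2-SVP in the gas phase of 3.7 kcal/mol above the minimum at the reactant end of the path, with 2.00 Å for C2-C3 (bond order 0.74), 1.88 Å for C7-C5 (0.81).

The point at 74% of that stretch is not the path's end: its energy stands 42.7 kcal/mol above the minimum at the product end of the path. The step has a -39.0 kcal/mol reaction energy in electronic energy between the minima at the two ends of the path at B3LYP-D3(BJ)/def2-SVP in the gas phase.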